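What does it take to close a new ring across a carbon-oxygen double bond?

The step as drawn is `O=C1CC/[N+:2](=[CH:7]\C2CC2)[N-:4]1.[CH2:9]=[O:1]>>O=C1CC[N:2]2[C@H:7](C3CC3)[O:1][CH2:9][N:4]12`. As drawn, from left to right, this step is a 1,3-dipolar cycloaddition of an azomethine imine to a carbonyl group. Partner A is `O=C1CC/[N+:2](=[CH:7]\C2CC2)[N-:4]1`, which bears N2, N4 and C7, and partner B is `[CH2:9]=[O:1]`, which bears O1 and C9.

Start with the drawing. Partner A holds a five-membered ring. In it N2 bears the positive formal charge and N4 the negative one, and N4 is bonded to the carbonyl carbon. C7 is double-bonded to N2 and carries a cyclopropyl group. Partner B offers only its double bond between C9 and O1. The product holds two fused five-membered rings.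

Two bonds form: C7-O1 and N4-C9. C7-N2 drops to a single bond, and O1-C9 drops to a single bond. In how many stages do these changes run? Along the path the bonds change in one stage.

What does the saddle point look like? It has a single imaginary frequency of 356i cm-1, and the optimised structure has lengths of 2.07 Å for C7-O1 and 1.83 Å for N4-C9 at the transition state. The path ends with C7-O1 at 1.42 Å at the product end of the path and N4-C9 at 1.46 Å.

Lengths give distances, so what do the bond orders say? Here, by bond order is meant the Wiberg bond order in the IAO basis, by charge the IAO charge, at B3LYP-D3(BJ)/def2-SVP. The bond order of C7-O1 at the transition state, 0.29, is smaller than that of N4-C9, 0.55. Measured against the whole path, C7-O1 stands at 29% of its change in bond order at the transition state, and N4-C9 stands at 52% of its change in bond order. And the two double bonds being given up? The same structure has a C7-N2 bond order of 1.42 and an O1-C9 bond order of 1.41. Where on the path does this point lie? The transition state is central.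

Which partner gives electrons? Partner A has given up 0.25 e of charge at the transition state, and partner B has taken up 0.25 e of charge at the transition state. O1 carries -0.43 e on O1 at the reactant end of the path and -0.54 e on O1 at the transition state.

How high is the climb, and how much does the answer depend on the method? Note that energies are given in electronic energy at ωB97M-V/def2-TZVP//B3LYP-D3(BJ)/def2-SVP in the gas phase and a barrier is counted from the complex of the two partners, unless something else is named. In the calculation, the barrier in electronic energy above the complex of the two partners in the gas phase, always with the saddle point and the minima on both sides as optimised at B3LYP-D3(BJ)/def2-SVP, comes to 8.1 kcal/mol at B3LYP-D3(BJ)/def2-SVP, 9.9 kcal/mol at B3LYP-D3(BJ)/def2-TZVP, 8.3 kcal/mol at M06-2X/6-311+G(d,p), 6.1 kcal/mol at PBE0-D3(BJ)/def2-TZVP and 7.0 kcal/mol at ωB97M-V/def2-TZVP.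

Where does the step end? The calculation gives a reaction energy that comes to -23.4 kcal/mol in electronic energy between the minima at the two ends of the path at ωB97M-V/def2-TZVP//B3LYP-D3(BJ)/def2-SVP in the gas phase.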